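Reading `Cl[CH2:4][C:7]([CH:3]=[N+:1]=[N-:9])=[O:6]>>[N:9]#[N:1].Cl[CH2:4][CH:3]=[C:7]=[O:6]` as drawn: the left side is one molecule, the diazo ketone `[N-:9]=[N+:1]=[CH:3][C:7](=[O:6])[CH2:4]Cl`. C3 carries the diazo group, with the formal positive charge on N1 and the formal negative charge on N9, and C3 is bonded to the carbonyl carbon C7. C4 is a chloromethyl carbon, also bonded to C7, and it is the atom that bears the chlorine.

As drawn, from left to right, this step is a Wolff rearrangement.

The right side is two molecules: dinitrogen, `[N:9]#[N:1]`, and the ketene `[O:6]=[C:7]=[CH:3][CH2:4]Cl`. Two bonds break and one forms. C4-C3 forms, a carbon-carbon bond that the reactant lacks, and C3 now holds the chloromethyl group. C4-C7 breaks, and C7 becomes the central carbon of the ketene. C3-N1 breaks, which frees both nitrogens from carbon. C7-C3, drawn single on the left, rises to a double bond. N1-N9, drawn double on the left, is a triple bond on the right, and neither nitrogen carries a formal charge there.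

The class is one in which one molecule becomes two; both reaction energies are taken between the separate, relaxed molecules of the two sides, the reactant side's energy being taken off the product side's; the geometries, the harmonic frequencies and the energies all come from one level, B3LYP-D3(BJ)/def2-SVP in the gas phase; 298.15 K, every species an ideal gas at 1 atm. In electronic energy the reaction energy is -22.8 kcal/mol, in free energy -35.0 kcal/mol: this step's correction comes to -12.2 kcal/mol. The entropy term alone comes to -10.5 kcal/mol: two molecules move and turn freely where one did, and what was vibration is now free motion; zero-point energy and thermal enthalpy make up the other -1.7 kcal/mol of the correction. Taking every class together, over 8,144 computed steps in which one molecule becomes two, none larger than 24 non-hydrogen atoms, the corrections have their median at -15.1 kcal/mol; -17.1 kcal/mol to -13.3 kcal/mol holds four in five; without a class to go by, the estimate is the electronic reaction energy less 15.1 kcal/mol, give or take 2.0 kcal/mol. The margin is too narrow for some kinds of splitting, though, which take off about 18 kcal/mol. In this one class 110 steps are counted: median correction -12.7 kcal/mol, four fifths of them between -13.3 kcal/mol and -12.1 kcal/mol; this step's own correction lies inside that range. The finer rule puts the reaction energy in free energy of a further step of the class at its electronic reaction energy less 12.7 kcal/mol, margin 0.6 kcal/mol, as far as that range reaches from the median; the two margins come from how far the corrections scatter; the error of the level itself is in neither. Here the rule by the count of molecules yields -37.9 kcal/mol and the calculation -35.0 kcal/mol: a gap of 2.9 kcal/mol, outside that rule's margin of 2.0 kcal/mol. The class's rule yields -22.8 kcal/mol less 12.7 kcal/mol, that is -35.5 kcal/mol, and leaves 0.5 kcal/mol to the computed -35.0 kcal/mol: inside the class's margin of 0.6 kcal/mol; here the class's rule comes nearer. With the geometries unchanged, a better level, ωB97M-V/def2-TZVP, gives this step an electronic reaction energy of -34.3 kcal/mol.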